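`O=[S:6]1(=O)[CH2:3][CH:5]=[CH:8][CH:4]=[C:9](C(F)(F)F)[CH2:7]1>>O=[S:6]=O.FC(F)(F)[C:9](/[CH:4]=[CH:8]\[CH:5]=[CH2:3])=[CH2:7]`

`O=[S:6]1(=O)[CH2:3][CH:5]=[CH:8][CH:4]=[C:9](Cl)[CH2:7]1>>O=[S:6]=O.Cl[C:9](/[CH:4]=[CH:8]\[CH:5]=[CH2:3])=[CH2:7]`

As drawn, from left to right, either reaction is a cheletropic loss of sulfur dioxide from a 2,7-dihydrothiepine 1,1-dioxide to a hexa-1,3,5-triene whose middle double bond is cis along the chain.

The single change between the two structures is the group on C9: the trifluoromethyl member carries a trifluoromethyl group there, the chloro member a chlorine atom. Every other atom of the two drawings is the same. Each reactant has a seven-membered ring of one sulfur and six carbons, and the sulfur bears two oxygens. S6 is bonded to the methylene carbons C3 and C7, and from C3 the ring runs through C5, C8, C4 and C9 to C7. In both reactions C3-S6 and C7-S6 break, and no new bond joins atoms that were apart. C3-C5, C8-C4 and C9-C7 each rise to a double bond, and C5-C8 and C4-C9 each drop to a single bond. The changed group sits next to a reacting atom: C9 is directly bonded to C7, which loses its bond to S6, and C9 itself holds neither breaking bond. The products are sulfur dioxide, formed from S6 and its two oxygens, and an open chain of six carbons in the order C3, C5, C8, C4, C9, C7, with methylene ends at C3 and C7 and the varied group on C9.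

No structure is optimised anew for the other kind of energy: geometries and harmonic frequencies are those of B3LYP-D3(BJ)/def2-SVP; gaps of 1.0 kcal/mol or less are left uncalled; both members' barriers are counted from the reactant at its lowest located minimum; every barrier below is computed at B3LYP-D3(BJ)/def2-SVP in the gas phase; the free energies are for 298.15 K, each molecule taken as an ideal gas at 1 atm. For the trifluoromethyl member the barrier in electronic energy is 20.7 kcal/mol, for the chloro member it is 19.6 kcal/mol; the gap is 1.1 kcal/mol, and the lower barrier is the chloro member's. The trifluoromethyl member comes to a barrier of 16.6 kcal/mol in free energy, the chloro member to one of 15.7 kcal/mol; with 0.9 kcal/mol between the two, the barriers are too close to call. The trifluoromethyl member's barrier moves by -4.1 kcal/mol from electronic energy to free energy, the chloro member's by -3.9 kcal/mol; taken as the chloro member's barrier less the trifluoromethyl member's, the gap is -1.1 kcal/mol in electronic energy and -0.9 kcal/mol in free energy, a move of 0.2 kcal/mol. Across 128 counted pairs of 92 reactions in this class, the same change of the kind of energy moves a barrier by 4.3 kcal/mol in the median and a pair's gap by 0.4 kcal/mol, sizes without sign; eight of ten gaps move by 0.8 kcal/mol or less; among the 67 pairs with a called gap in electronic energy the order is the same in free energy for 53, the other way round for none and too close to call for 14; this pair is one of those counted. For a further pair of this class, the gap in electronic energy carries over to free energy as it is, within 0.8 kcal/mol in eight cases of ten; a single barrier is another matter: its median move, 4.3 kcal/mol, is at least twice the gap's, 0.4 kcal/mol; these numbers are on the change of the kind of energy alone, not on how true the harmonic treatment is. For this pair the gap's move is 0.2 kcal/mol: within the 0.8 kcal/mol that covers eight cases of ten; the pair's order, called in electronic energy, comes too close to call in free energy.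

How often such an estimate holds was counted on some computed cases of the class; for further cases it may hold less often.

Outside that comparison, on the same geometries, the more reliable ωB97M-V/def2-TZVP gives electronic barriers of 37.5 kcal/mol for the trifluoromethyl member and 36.2 kcal/mol for the chloro member.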